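`C[C:5]#[N+:6][N-:10]/[C:1](C)=[C:4](/CC#N)[CH3:7]`

H7-C5 has to form and H7-C7 has to break in `C[C:5]#[N+:6][N-:10]/[C:1](C)=[C:4](/CC#N)[CH3:7]>>C/[CH:5]=[N:6]/[N:10]=[C:1](/C)[C:4](CC#N)=[CH2:7]`. H7 starts on the methyl carbon C7, which is bonded to the vinyl carbon C4, and it ends on C5, the nitrile carbon of the dipole. C4, C1, N10 and N6 make up the chain that links C7 to C5. Along that chain, C7-C4 rises to a double bond, C4-C1 drops to a single bond, C1-N10 rises to a double bond and N6-C5 drops from a triple to a double bond. The formal charges on N6 and N10 are gone in the drawn product.

As drawn, from left to right, this step is a [1,6] shift of hydrogen from a methyl group, cis to the dipole on the far carbon of the vinyl group, to the nitrile carbon of an N-vinyl nitrile imine, giving an azine. This shift is one of two rival steps of this nitrile imine, and this calculation does not show it to beat the other, ring closure to a 4H-pyrazole.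

How high is the saddle point of this shift, and how much energy does the step release? The saddle point and the minima on both sides were optimised at B3LYP-D3(BJ)/def2-SVP, and each further level here is a single point on those structures. Here the level is B3LYP-D3(BJ)/def2-SVP in the gas phase, energies are told in electronic energy and a barrier is measured from the reactant at its lowest located minimum, save where something else is named. The climb to the saddle point comes out as a 23.2 kcal/mol barrier at B3LYP-D3(BJ)/def2-SVP in the gas phase, in electronic energy, above the reactant at its lowest located minimum. For the step as a whole, the calculation gives a -19.5 kcal/mol reaction energy at B3LYP-D3(BJ)/def2-SVP in the gas phase, in electronic energy, between the reactant and the product, each at its lowest located minimum.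

What do these two numbers become when the basis set is changed, at B3LYP-D3(BJ)/6-31G(d)? On those geometries the calculation yields a 22.3 kcal/mol barrier at B3LYP-D3(BJ)/6-31G(d)//B3LYP-D3(BJ)/def2-SVP in the gas phase, in electronic energy, above the reactant at its lowest located minimum. From reactant to product it gives a -21.9 kcal/mol reaction energy at B3LYP-D3(BJ)/6-31G(d)//B3LYP-D3(BJ)/def2-SVP in the gas phase, in electronic energy, between the reactant and the product, each at its lowest located minimum. With B3LYP-D3(BJ)/def2-SVP as the reference, B3LYP-D3(BJ)/6-31G(d)//B3LYP-D3(BJ)/def2-SVP moves the barrier, counted from the reactant at its lowest located minimum, by no more than 0.9 kcal/mol, in electronic energy in the gas phase: the two values count as about the same.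

What happens with another functional on the first basis set, at ωB97X-D/def2-SVP? This saddle point now stands at a 23.8 kcal/mol barrier at ωB97X-D/def2-SVP//B3LYP-D3(BJ)/def2-SVP in the gas phase, in electronic energy, above the reactant at its lowest located minimum. The step as a whole comes to a -22.8 kcal/mol reaction energy at ωB97X-D/def2-SVP//B3LYP-D3(BJ)/def2-SVP in the gas phase, in electronic energy, between the reactant and the product, each at its lowest located minimum. With B3LYP-D3(BJ)/def2-SVP as the reference, ωB97X-D/def2-SVP//B3LYP-D3(BJ)/def2-SVP moves the barrier, counted from the reactant at its lowest located minimum, by no more than 0.6 kcal/mol, in electronic energy in the gas phase: the two values count as about the same.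

One level remains, and it keeps that functional and takes a new basis set: what stands at ωB97X-D/def2-TZVP? On the same geometries the single points yield a 24.6 kcal/mol barrier at ωB97X-D/def2-TZVP//B3LYP-D3(BJ)/def2-SVP in the gas phase, in electronic energy, above the reactant at its lowest located minimum. For the step as a whole they yield a -24.2 kcal/mol reaction energy at ωB97X-D/def2-TZVP//B3LYP-D3(BJ)/def2-SVP in the gas phase, in electronic energy, between the reactant and the product, each at its lowest located minimum. With B3LYP-D3(BJ)/def2-SVP as the reference, ωB97X-D/def2-TZVP//B3LYP-D3(BJ)/def2-SVP gives a barrier, counted from the reactant at its lowest located minimum, that is 1.4 kcal/mol higher, in electronic energy in the gas phase.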